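Notes to self on the ylide plus ethoxyalkyne ring closure. What the forecaster could see: the two drawn reactants, the drawn product, the list of bonds that change, and the method. What it could not see: any energy, any length, any bond order from the calculation. Worth keeping that split clear when I come back to this.

The whole step is `C/[N+:1]([CH2-:6])=[CH:3]\C#N.CCO[C:7]#[CH:4]>>CCO[C:7]1=[CH:4][CH2:6][N:1](C)[C@H:3]1C#N`. To fix the names, partner A is `[CH2-:6]/[N+:1](C)=[CH:3]/C#N`, which bears N1, C3 and C6, and partner B is `[CH:4]#[C:7]OCC`, which bears C4 and C7. Reading the drawings only: in partner A, N1 carries a methyl group and sits between the methylene end C6 and C3, and C3 bears the cyano group. In partner B, C7 bears the ethoxy group and C4 is the terminal carbon with one hydrogen. C3-C7 forms and C6-C4 forms, so a five-membered ring closes, made of four carbons and the nitrogen. In the drawn product the ethoxy group stays on C7 and the cyano group stays on C3.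

Now the forecast, retold briefly. The forecaster reasoned that the cyano group pulls density away from C3, so that the methylene end C6 should carry the greater frontier amplitude in the ylide. The forecaster mistakenly thought that the oxygen on C7 would leave C4 as the better accepting carbon of the alkyne, when in fact that oxygen, a π donor, makes C4 the nucleophilic end. From this pairing it expected C6-C4 to be the shorter of the two forming bonds at the saddle point, and it expected C3-C7 to be the longer one. On the barrier, the forecaster argued that ylides of this kind should react readily and that a terminal alkyne should put little in the way. The forecaster judged that the ethoxy group would weaken the alkyne as an acceptor and that the cyano group would stabilise the ylide, and it expected both effects to push the barrier upward somewhat. Finally, the forecaster reasoned that a strongly energy-releasing ring closure should have its saddle point close to the reactant side, with both new bonds expected to be still long.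

On to the calculation, geometry before energy. The optimised saddle point has a C3-C7 distance of 2.40 Å at the transition state, against a C3-C7 distance of 1.52 Å at the product end of the path. The blind forecast of 2.45 Å for C3-C7 at the transition state is 0.05 Å longer than the calculated value and counts as a hit. The other new bond shows a C6-C4 distance of 2.49 Å, and it ends as a C6-C4 distance of 1.51 Å at the product end of the path. For this length, the blind forecast of 2.20 Å for C6-C4 at the transition state is 0.29 Å shorter than the calculated value. Setting the two side by side, C6-C4 at the transition state, 2.49 Å, is longer than C3-C7, 2.40 Å. The forecast that C6-C4 would be the shorter of the two does not hold.

How far have the bonds come at that point? A definition is needed here: by bond order is meant the Wiberg bond order in the IAO basis, by charge the IAO charge, at B3LYP-D3(BJ)/def2-SVP. With that in hand, the bond order of C3-C7 at the transition state, 0.20, and that of C6-C4, 0.21, are about the same. The alkyne bond keeps a bond order of 2.51 for C7-C4 at the transition state, and inside the ylide there is a bond order of 1.42 for C6-N1. As a measure of progress, the two forming bonds have made 20% of their change in bond order on average. The vibration that carries the system over the top is a single imaginary frequency of 327i cm-1, and in it C3-C7 makes up 50% of the stretching of the two forming bonds in the imaginary mode. As to where the saddle point sits along the path: the blind forecast that the transition state would be early holds: this is an early transition state.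

Then the energies, and the convention for them: barriers are counted from the separated molecules; unless something else is named they are given in electronic energy, in the gas phase, at M06-2X/def2-TZVP//B3LYP-D3(BJ)/def2-SVP. The step as a whole comes with a -81.3 kcal/mol reaction energy in electronic energy between the separate, relaxed molecules of the two sides at M06-2X/def2-TZVP//B3LYP-D3(BJ)/def2-SVP in the gas phase. Splitting the saddle point into its two fragments, the electronic distortion energy of partner A at B3LYP-D3(BJ)/def2-SVP in the gas phase, 5.7 kcal/mol, is smaller than that of partner B, 7.5 kcal/mol. Against these costs stands an electronic interaction energy of -13.0 kcal/mol between the two distorted partners at the transition state at B3LYP-D3(BJ)/def2-SVP in the gas phase. At the level of the geometry itself the calculation gives a barrier of 0.3 kcal/mol in electronic energy above the separated molecules at B3LYP-D3(BJ)/def2-SVP in the gas phase. The single-point refinement yields a barrier of 3.0 kcal/mol in electronic energy above the separated molecules at M06-2X/def2-TZVP//B3LYP-D3(BJ)/def2-SVP in the gas phase. The blind forecast of 12.0 kcal/mol for the barrier in electronic energy above the separated molecules at M06-2X/def2-TZVP//B3LYP-D3(BJ)/def2-SVP in the gas phase lies 9.0 kcal/mol over the calculated value.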